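Here is the step: `Oc1c(O)c(-c2cc[c:9]([O-:1])cc2)c2c(c1Cl)CCNCC2.[CH3:5][Cl:3]>>Oc1c(O)c(-c2cc[c:9]([O:1][CH3:5])cc2)c2c(c1Cl)CCNCC2.[Cl-:3]`. O1-C5 forms. C5-Cl3 breaks. Those are the two bonds I have to track.

As drawn, from left to right, this step is a displacement of halide from an alkyl halide by an aryloxide.

Now the atoms around them. O1 sits on C9 of a benzene ring and bears the minus sign as drawn. That ring is joined to a second benzene ring, which carries two hydroxyl groups and a chlorine. The second ring is fused to a seven-membered ring holding a nitrogen. C5 is a methyl carbon: three hydrogens and Cl3. The chlorine on the ring is another atom than Cl3, and it is bonded to the ring on both sides of the arrow.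

I write my questions down. How far apart are O1 and C5 at the transition state? How much of C5-Cl3 is left there? Which partner gives electrons? How high is the barrier?

I begin with distances. The chloromethane shows a C5-Cl3 distance of 1.81 Å at the reactant end of the path. For the new bond, my reference is an O1-C5 distance of 1.43 Å at the product end of the path. Now the saddle point itself, where I find O1-C5 at 2.00 Å and C5-Cl3 at 2.22 Å at the transition state.

Lengths alone leave me wanting bond orders. A note on those: the bond orders are of Wiberg's kind from GFN2-xTB and the charges are GFN2-xTB charges, on the potential's geometries. I read O1-C5 with a bond order of 0.38 at the transition state and C5-Cl3 with a bond order of 0.51. O1-C9 is drawn single on both sides. What is its bond order at the saddle point? The calculation has O1-C9 with a bond order of 1.34.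

Next, the electrons. The substrate has given up charge at the transition state, and the chloromethane has taken up charge at the transition state.

That leaves the height. For the energy, here the level is OrbMol v2 in the gas phase, energies are told in free energy (low modes after Grimme, 1 atm) and a barrier is measured from the complex of the two partners, save where something else is named. OrbMol v2 mimics ωB97M-V/def2-TZVPD; it is a neural network potential and no DFT calculation; only one starting conformer was followed. The calculation gives this step a 17.6 kcal/mol barrier.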